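`CS[C:8](=[S:2])[O:1][c:5]1ccc(C(=O)N(C)C)cc1`

One bond has to be made and one has to be broken, both at the ring carbon C5: C5-S2 forms and C5-O1 breaks. The reaction as drawn is `CS[C:8](=[S:2])[O:1][c:5]1ccc(C(=O)N(C)C)cc1>>CS[C:8]([S:2][c:5]1ccc(C(=O)N(C)C)cc1)=[O:1]`. The step drawn here, read from left to right, is a 1,3 shift of an aryl group from oxygen to sulfur in O-aryl thiono compounds.

Read the left side atom by atom. C5 belongs to the benzene ring and is bonded to O1. O1 is bonded in turn to C8, and C8 carries S2 through a double bond and a methylthio group through a single bond. On the ring, the dimethylamide group stands para to C5. On the right side the ring is bonded through C5 to S2, S2 is bonded to C8, and C8 carries O1 through a double bond. The methylthio group stays on C8, and the dimethylamide group keeps its place on the ring. In the drawing, then, O1-C8 rises to a double bond and C8-S2 drops to a single bond, with C8 keeping both O1 and S2 as neighbours.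

What the drawing leaves open is the height of the climb and the place of its top. Throughout, energies are given in electronic energy at B3LYP-D3(BJ)/def2-SVP in the gas phase and a barrier is counted from the minimum at the reactant end of the path, unless something else is named. For the bonds, the bond orders are of Wiberg's kind, in the IAO basis.

The atom to watch is C5, and with it S2 and O1. Where do these atoms stand at the opening point of the path? Once 1% of the stretch of the path in which the bonds change lies behind, the electronic energy at B3LYP-D3(BJ)/def2-SVP in the gas phase has come to 15.9 kcal/mol above the minimum at the reactant end of the path; C5-S2 measures 2.61 Å (bond order 0.06), C5-O1 measures 1.46 Å (0.89).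

The next matter is the top of the climb. Where along the path does the transition state lie? The transition state is reached at 48% of the stretch of the path in which the bonds change.

How high above the reactant does it stand? The calculation gives a barrier that comes to 39.9 kcal/mol above the minimum at the reactant end of the path, in electronic energy at B3LYP-D3(BJ)/def2-SVP in the gas phase. Beside it stands a barrier that comes to 41.3 kcal/mol above the minimum at the reactant end of the path, in electronic energy at ωB97M-V/def2-TZVP//B3LYP-D3(BJ)/def2-SVP in the gas phase.

Is this transition state early, central or late when C5-S2 and C5-O1 are read by bond order? At the transition state the two forming and breaking bonds stand, on average, at 53% of their change in bond order; under 40% counts as early and over 60% as late, so it is central; the per cent of the stretch measures something else, the place on the way. The path has a single stage.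

Now C5 again, with S2 and O1, past the top. What do C5-S2 and C5-O1 measure once the stretch in which these bonds change is complete? Once 100% of the stretch of the path in which the bonds change lies behind, the electronic energy at B3LYP-D3(BJ)/def2-SVP in the gas phase has come to 10.9 kcal/mol above the minimum at the reactant end of the path; C5-S2 measures 1.96 Å (bond order 0.95), C5-O1 measures 2.29 Å (0.03). At 100% of that stretch the path is not yet at its end: the energy there lies 23.7 kcal/mol above the minimum at the product end of the path. The step as a whole has a -12.8 kcal/mol reaction energy between the minima at the two ends of the path, in electronic energy at B3LYP-D3(BJ)/def2-SVP in the gas phase.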